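I start with what is drawn. `CO[C:9]1=[CH:5]C[CH:6]=[CH:8]1` is a five-membered ring with a methoxy group on C9. C9 is joined to C5 by a double bond and to C8 by a single bond. C8 carries a double bond to C6. C5 and C6 are both joined to the methylene carbon of the ring. So the diene runs C5, C9, C8, C6, and its two ends are C5 and C6. The methoxy group stands right beside C5, and C6 has C8 between itself and C9. The partner is `C[CH:4]=[O:2]`. C4 bears a methyl group and a hydrogen, and a double bond joins it to O2.

Now the fork. Two new bonds must form, one at each end of the diene. C4 can go to C5 and O2 to C6: those are the meta paths. Or C4 can go to C6 and O2 to C5: those are the para paths. In the meta paths C5-C4 forms and C6-O2 forms. In the para paths C6-C4 forms and C5-O2 forms. The endo meta path in full is `CO[C:9]1=[CH:5]C[CH:6]=[CH:8]1.C[CH:4]=[O:2]>>CO[C:9]1=[CH:8][C@@H:6]2C[C@H:5]1[C@H:4](C)[O:2]2`. The endo para path in full is `CO[C:9]1=[CH:5]C[CH:6]=[CH:8]1.C[CH:4]=[O:2]>>CO[C:9]1=[CH:8][C@@H:6]2C[C@H:5]1[O:2][C@@H:4]2C`. The rest of the change I can read from the drawings. C9-C8 rises to a double bond. C5-C9 drops to a single bond. C8-C6 drops to a single bond. C4-O2 drops to a single bond. On all four paths the reacting atoms form a ring of six atoms at the transition state. Each connection comes in two shapes, endo and exo. That makes four products from the same two molecules: endo meta `COC1=C[C@@H]2C[C@H]1[C@H](C)O2`, exo meta `COC1=C[C@@H]2C[C@H]1[C@@H](C)O2`, endo para `COC1=C[C@@H]2C[C@H]1O[C@@H]2C`, exo para `COC1=C[C@H]2C[C@@H]1O[C@@H]2C`.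

The forecaster reasoned that the methoxy group on C9 would push electron density toward C5. It reasoned that C4 would be the electron-poor end of the aldehyde and O2 the electron-rich end. The forecaster expected that C5 would pair with C4 and that both meta paths would lie below both para paths. The forecaster judged that the methyl group would offer no stabilising overlap in the endo arrangement. It expected that the exo form would lie slightly below the endo form in each pair. The forecaster expected that the exo meta path would come lowest, the endo meta path next, then the exo para path, and the endo para path highest.

Barriers are counted from the separated molecules; unless something else is named they are given in electronic energy, in the gas phase, at ωB97M-V/def2-TZVP//B3LYP-D3(BJ)/def2-SVP. The blind forecast that the barriers would rise in the order the exo meta path, the endo meta path, the exo para path and the endo para path does not hold: in rising order of the barrier in electronic energy above the separated molecules at ωB97M-V/def2-TZVP//B3LYP-D3(BJ)/def2-SVP in the gas phase: the endo meta path, 18.4 kcal/mol; the exo meta path, 19.5 kcal/mol; the endo para path, 24.8 kcal/mol; the exo para path, 26.1 kcal/mol.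

Now I go to the transition states, one at a time. Bond orders are Wiberg bond orders in the IAO basis and charges are IAO charges, at B3LYP-D3(BJ)/def2-SVP. The transition state is central in all four paths.

I begin with the endo meta path. On average the two forming bonds stand at 43% of their change in bond order at the transition state of the endo meta path. C5-C4 is further along than C6-O2 at the transition state of the endo meta path. The calculation assigns a synchronicity of 0.74 at the transition state of the endo meta path.

I turn to the exo meta path. On average the two forming bonds stand at 43% of their change in bond order at the transition state of the exo meta path. C5-C4 is further along than C6-O2 at the transition state of the exo meta path. Here I note a synchronicity of 0.70 at the transition state of the exo meta path.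

Now the para connection, endo form. On average the two forming bonds stand at 47% of their change in bond order at the transition state of the endo para path. C6-C4 is further along than C5-O2 at the transition state of the endo para path. I write down a synchronicity of 0.79 at the transition state of the endo para path.

Then the exo para path. On average the two forming bonds stand at 46% of their change in bond order at the transition state of the exo para path. C6-C4 is further along than C5-O2 at the transition state of the exo para path. The optimised structure has a synchronicity of 0.77 at the transition state of the exo para path.

Back to the energies, one pair at a time. The two meta paths share one connection and differ as endo and exo. The endo meta path is favoured over the exo meta path, of the paths computed. For the gap, the barrier in electronic energy above the separated molecules at ωB97M-V/def2-TZVP//B3LYP-D3(BJ)/def2-SVP in the gas phase of the endo meta path lies 1.1 kcal/mol below that of the exo meta path. With the shape kept endo and the connection changed, the barrier in electronic energy above the separated molecules at ωB97M-V/def2-TZVP//B3LYP-D3(BJ)/def2-SVP in the gas phase of the endo meta path lies 6.4 kcal/mol below that of the endo para path. Set against the exo para path, the barrier in electronic energy above the separated molecules at ωB97M-V/def2-TZVP//B3LYP-D3(BJ)/def2-SVP in the gas phase of the endo meta path lies 7.7 kcal/mol below that of the exo para path.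

I look at O2 at each transition state. The endo meta path has -0.51 e on O2 at the transition state of the endo meta path, and the exo meta path has -0.52 e on O2 at the transition state of the exo meta path. The endo para path has -0.48 e on O2 at the transition state of the endo para path, and the exo para path has -0.49 e on O2 at the transition state of the exo para path.

Does the charge on O2 go along with the barrier here?

Among the four paths, in every pair that differs in both, the lower barrier in electronic energy above the separated molecules at ωB97M-V/def2-TZVP//B3LYP-D3(BJ)/def2-SVP in the gas phase goes with the more negative charge on O2 at the transition state; in three further pairs the barrier differs though that charge does not.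

Now the reaction energies. In rising order of the reaction energy in electronic energy between the separate, relaxed molecules of the two sides at ωB97M-V/def2-TZVP//B3LYP-D3(BJ)/def2-SVP in the gas phase: the endo meta path, -13.0 kcal/mol, and the exo meta path, -12.5 kcal/mol, about the same; the endo para path, -11.3 kcal/mol, and the exo para path, -11.0 kcal/mol, about the same.

Does the reaction energy go along with the barrier here?

Among the four paths, in every pair that differs in both, the lower barrier in electronic energy above the separated molecules at ωB97M-V/def2-TZVP//B3LYP-D3(BJ)/def2-SVP in the gas phase goes with the lower reaction energy between the separate, relaxed molecules of the two sides; in two further pairs the barrier differs though the reaction energy does not.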